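`CS[C:9]1=[C:11](C)[C@@H:2]2[C:7](=O)[O:10][C@H:1]1[C:4](C(F)(F)F)=[CH:3]2>>O=[C:7]=[O:10].CS[c:9]1[cH:1][c:4](C(F)(F)F)[cH:3][cH:2][c:11]1C`

`CS[C:9]1=[C:11](C)[C@@H:2]2[CH:3]=[C:4](C)[C@H:1]1[O:10][C:7]2=O>>CS[c:9]1[cH:1][c:4](C)[cH:3][cH:2][c:11]1C.O=[C:7]=[O:10]`

The two reactions shown share their class: either one, taken from left to right as drawn, is a retro-Diels-Alder loss of carbon dioxide from the bicyclic adduct of a 2-pyrone and an alkyne.

The two reactions differ at one position: C4 bears a trifluoromethyl group in the trifluoromethyl member and a methyl group in the methyl member. The left-hand side of each reaction is one bicyclic molecule. Its carbocycle runs through C1, C2, C3, C4, C9 and C11, with double bonds at C3-C4 and C11-C9; C9 bears a methylthio group and C11 a methyl group. A bridge links C2 and C1: C2 is bonded to the carbonyl carbon C7, C7 to O10, and O10 to C1. The right-hand side of each reaction is two molecules: carbon dioxide, made up of C7, O10 and the carbonyl oxygen, and a substituted benzene ring built from the carbocycle. The bonds C2-C7 and C1-O10 are gone. No pair of atoms unbonded on the left is bonded on the right. O10-C7 rises to a double bond. C2-C3, C2-C11, C4-C1 and C1-C9 gain double-bond character as bonds of the benzene ring, to which C3-C4 and C11-C9, drawn double on the left, also belong. On the left-hand side the changed group sits on C4, which is an end of neither broken bond: C4 is next to C1, an end of C1-O10, and two bonds from C2, an end of C2-C7. On the right-hand side the group is on the ring carbon C4, between C1 and C3.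

Neither the kind of energy nor the level changes: each number is an electronic reaction energy at B3LYP-D3(BJ)/def2-SVP; one definition serves both members: right-hand side less left-hand side, taken between the separate, relaxed molecules of the two sides; reactants and products keep their gas-phase structures, and the solvent model is applied to these in a single-point calculation; lower means further towards the negative; at 1.0 kcal/mol or less apart, two reaction energies are too close to call.

Taken in the gas phase, the reaction energy is -44.9 kcal/mol in the trifluoromethyl member's case and -42.4 kcal/mol in the methyl member's, so that the trifluoromethyl member lies 2.5 kcal/mol lower.

For the reaction energy in a conductor-like polarizable continuum model of acetonitrile the calculation returns -42.5 kcal/mol for the trifluoromethyl member and -39.9 kcal/mol for the methyl member; the difference comes to 2.6 kcal/mol, and the lower value belongs to the trifluoromethyl member.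

On paper, the methyl member's reaction forwards and the trifluoromethyl member's backwards add up to an exchange, whose energy is the methyl member's reaction energy less the trifluoromethyl member's.

Putting the conductor-like model of acetonitrile in place of the gas phase shifts the trifluoromethyl member's reaction energy by +2.4 kcal/mol and the methyl member's by +2.5 kcal/mol; that takes the difference from +2.5 kcal/mol to +2.6 kcal/mol: a change of 0.1 kcal/mol.

In this class, where 326 pairs of 245 reactions are counted, 0.3 kcal/mol is the median size of a difference's change, 3.1 kcal/mol that of a reaction energy's shift; in eight pairs out of ten the change is 0.5 kcal/mol or less; 247 pairs can be ranked in the gas phase, and in the conductor-like model of acetonitrile the ranking is unchanged in 234, reversed in none and lost, as too close, in 13; that count includes this pair.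

Looking ahead to the next pair of this class, no correction is applied: the difference in the gas phase is taken over in the conductor-like model of acetonitrile, and eight times out of ten that misses by 0.5 kcal/mol or less; the lower member stays the lower in 234 of 247 pairs that can be ranked; for a single reaction energy the median shift is 3.1 kcal/mol, two times the difference's 0.3 kcal/mol or more; what is measured is the change of medium, not the error of the continuum model.

This pair's own difference changes by 0.1 kcal/mol between the two settings, within the rule's 0.5 kcal/mol; the trifluoromethyl member stays the lower member, in the gas phase and in the conductor-like model of acetonitrile.

How often such an estimate holds was counted on some computed cases of the class; for further cases it may hold less often.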